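Start with what sits around the reacting atoms. The alkene partner `CC(=O)OC[CH:9]=[C:5](C)C` has two methyl groups on C5, while C9 carries one hydrogen and the methylene group that leads to the acetate ester. The other partner, `[N-:4]=[N+:8]=[O:1]`, is a chain of three atoms with N4 and O1 at its ends and N8 in the middle. The bonds O1-C5 and N4-C9 form, and C5-C9 and N8-O1 drop to single bonds. The product `CC(=O)OC[C@H]1N=NOC1(C)C` contains a ring of five atoms with the oxygen on the carbon that bears the methyl groups.

The forecaster reasoned that the three-atom partner is a poor reagent for this kind of ring closure. It reasoned that the linear chain would have to bend before it can reach both carbons, and that this cost should set the height of the climb. The methyl groups on C5 were expected to help the alkene a little, but the forecaster thought that their size would partly cancel the help. For the energy of the step, the forecaster argued that trading two pi bonds for two sigma bonds should pay. It expected the weak nitrogen-oxygen single bond in the ring to take back part of the gain.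

Before any energy, a word on conventions: what follows is electronic energy at ωB97M-V/def2-TZVP on geometries from B3LYP-D3(BJ)/def2-SVP in the gas phase wherever nothing else is named, with each barrier counted from the separated molecules. For the saddle point the calculation finds a barrier of 29.2 kcal/mol in electronic energy above the separated molecules at ωB97M-V/def2-TZVP//B3LYP-D3(BJ)/def2-SVP in the gas phase. The blind forecast of 29.0 kcal/mol for the barrier in electronic energy above the separated molecules at ωB97M-V/def2-TZVP//B3LYP-D3(BJ)/def2-SVP in the gas phase was 0.2 kcal/mol too low, which counts as a hit. On the energy balance of the step, the blind forecast of -16.0 kcal/mol for the reaction energy in electronic energy between the separate, relaxed molecules of the two sides at ωB97M-V/def2-TZVP//B3LYP-D3(BJ)/def2-SVP in the gas phase was 1.9 kcal/mol too low, which counts as a hit.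

The same saddle point can be quoted from another starting point. The two partners form a complex, and from there the computed value is a barrier of 34.1 kcal/mol in electronic energy above the complex of the two partners at ωB97M-V/def2-TZVP//B3LYP-D3(BJ)/def2-SVP in the gas phase. At the geometry's own level, counted from the complex of the two partners the barrier in electronic energy at B3LYP-D3(BJ)/def2-SVP in the gas phase is 6.5 kcal/mol higher than counted from the separated molecules. One caution: in a basis of this size each partner borrows the other's basis functions once the two are close, which lowers the complex and the transition state by a few kcal/mol against the separated molecules (basis-set superposition).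

The level is the other thing that can be varied: with the saddle point and the minima on both sides kept as optimised at B3LYP-D3(BJ)/def2-SVP, the barrier in electronic energy above the separated molecules in the gas phase comes to 23.4 kcal/mol at B3LYP-D3(BJ)/def2-SVP, 26.6 kcal/mol at M06-2X/6-31G(d), 27.2 kcal/mol at PBE0-D3(BJ)/def2-TZVP and 29.2 kcal/mol at ωB97M-V/def2-TZVP. Taking the shifts one by one, set against B3LYP-D3(BJ)/def2-SVP, M06-2X/6-31G(d)//B3LYP-D3(BJ)/def2-SVP raises the barrier, counted from the separated molecules, by 3.2 kcal/mol, both in electronic energy in the gas phase. Next to it, set against B3LYP-D3(BJ)/def2-SVP, PBE0-D3(BJ)/def2-TZVP//B3LYP-D3(BJ)/def2-SVP raises the barrier, counted from the separated molecules, by 3.8 kcal/mol, both in electronic energy in the gas phase.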